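The bonds in question belong to this step: `[Au+:6]<-1(<-[C:5](C)#[C:2]1c1ccc(c(c1[NH2:4])C(=[O:7])NNC1CCCCC1)F)<-[P:3](C(C)(C)C)(C)C(C)(C)C>>[Au:6](<-[P:3](C)(C(C)(C)C)C(C)(C)C)[C:2]1=[C:5](C)[NH2+:4]c2c1ccc(F)c2C(=[O:7])NNC1CCCCC1`. In the drawing C5-N4 forms while Au6-C5 breaks. In the starting complex Au6 bears di-tert-butylmethylphosphine, and the same metal sits side-on on the alkyne, held by C5 and C2. OrbMol v2 (a neural network potential) supplied both geometries and energies. The alkyne joins a methyl group at C5 to a fluorine-bearing benzene ring at C2. On that ring an amino group, N4 with H4 among its hydrogens, stands beside the alkyne, and the next ring carbon bears the carbonyl O7 of a chain ending in a cyclohexyl ring. What happens here is the closure of a five-membered ring by a neighbouring heteroatom on a gold-bound alkyne. The whole bears a single positive charge overall, and no counterion was included.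

The forecaster was given the structures, the type of step, the method and a remark on the start, but no number. The forecaster began with the metal side-on on the alkyne and reasoned that, as N4 approached C5, the gold had to slip onto C2 and become a sigma-bound vinyl centre. It judged that the phosphine, for all its bulk, lay away along the linear axis and did not crowd the attack, though its strong donation made the cation less electrophilic and pushed the barrier up a little. N4 looked a poor nucleophile, its lone pair shared with the ring and further drained by the carbonyl and the fluorine-bearing arene, while bending the alkyne inside a five-membered ring in the endo sense and the methyl on C5 added further cost, and a moderate barrier seemed likely. The product traded an alkyne pi bond and the aromatic conjugation of N4 for a carbon-nitrogen sigma bond and a strong carbon-gold bond, and the forecaster weighed the costly gas-phase charge on N4 against the real stabilisation of a hydrogen bond from H4 to O7, which pointed to a moderately downhill step. From an exothermic step it expected a fairly early saddle, with C5-N4 still long and Au6-C5 already well stretched as the slippage neared completion.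

OrbMol v2 aims to copy ωB97M-V/def2-TZVPD; a small network taught at that level on like steps corrected its electronic energies. The electronic energies hold no zero-point energy. Gas-phase electronic energy is meant, measured from the first minimum. The step passes over an activation barrier of 17.9 kcal/mol. The barrier belongs to a single initial conformer. Set against this, the guess of 13.0 kcal/mol for the barrier came out 4.9 kcal/mol too low. The step ends 8.4 kcal/mol below its start, leaving 26.3 kcal/mol for the reverse step. The guess of -9.0 kcal/mol for the end minus the start proved 0.6 kcal/mol too low.

How much of the new bond exists at the saddle point? C5-N4 is 2.30 Å at the saddle and 1.50 Å in the product form. The guess for C5-N4 at the saddle, 2.03 Å, came out 0.27 Å too short. Au6-C5 reads 2.71 Å in the transition structure, against 2.31 Å in the reactant form and 3.06 Å in the product form. On Au6-C5 in the transition structure the forecaster gave 2.65 Å, which is 0.06 Å too short. In the reactant form Au6-C2 is 2.31 Å, at the saddle point 2.11 Å, in the product form 2.07 Å. C2-C5 measures 1.26 Å in the transition state, against 1.23 Å in the reactant form and 1.34 Å in the product form. At the transition state the angle Au6-C2-C5 comes to 104°; it is 74° in the reactant form and 127° in the product form, and the angle P3-Au6-C2 is 176° at the saddle point and 179° in the product form. H4···O7 passes from 1.8 Å through 1.9 Å at the transition state to 2.3 Å.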